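In `CC/[CH:9]=[N+:2](\C)[CH2-:4].C[C:3]#[C:7]Br>>CC[C@@H:9]1[N:2](C)[CH2:4][C:7](Br)=[C:3]1C` the bonds to make are C9-C3 and C4-C7. As drawn, from left to right, this step is a 1,3-dipolar cycloaddition of an azomethine ylide to an alkyne. No bond is drawn as broken outright: C9-N2 drops to a single bond, and C3-C7 is triple on the left and double on the right. The ylide `[CH2-:4]/[N+:2](C)=[CH:9]/CC` has N2 in the middle, with a formal positive charge and a methyl group. C9 carries an ethyl group and one hydrogen and is double-bonded to N2, while C4 is a methylene end with the formal negative charge. The alkyne `C[C:3]#[C:7]Br` has a methyl group on C3 and bromine on C7. The product `CC[C@H:9]1[C:3](C)=[C:7](Br)[CH2:4][N:2]1C` is a neutral five-membered ring of N2, C9, C3, C7 and C4, and its one carbon-carbon double bond lies between C3 and C7. As drawn, the ethyl-bearing C9 is joined to the methyl-bearing C3, and the methylene end C4 to the bromine-bearing C7. C9 is a stereocentre in the product, drawn as one configuration, with bonds to N2, C3, the ethyl group and hydrogen. A reaction energy is the difference between the separate, relaxed molecules of the two sides; all energies are electronic energies in the gas phase; both levels are run on one set of geometries, from B3LYP-D3(BJ)/def2-SVP. For this step the calculation gives a reaction energy of -94.0 kcal/mol at M06-2X/def2-TZVP and of -99.8 kcal/mol at ωB97M-V/def2-TZVP; that is a shift of -5.8 kcal/mol. In this class, with 482 steps counted, the shift has a median of -5.5 kcal/mol, eight of ten from -6.7 kcal/mol to -4.3 kcal/mol; this step, one of those counted, lies inside that span. As to a further step of the class, its reaction energy at M06-2X/def2-TZVP less 5.5 kcal/mol stands for the one at ωB97M-V/def2-TZVP; 1.2 kcal/mol is the margin, that span's farthest reach from its median; it is the shift's spread that the margin measures: how near either level comes to the true value is another matter. For this step the rule yields -94.0 kcal/mol less 5.5 kcal/mol, that is -99.5 kcal/mol, against -99.8 kcal/mol at ωB97M-V/def2-TZVP; the difference, 0.3 kcal/mol, is inside the margin.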